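Which bonds are made and broken in `C[C:3](C)=[O+:4][O-:1].CC(C)[OH:5]>>CC(C)[O:5][C:3](C)(C)[O:4][OH:1]`, and which molecules stand on each side? As drawn, from left to right, this step is an addition of the O-H bond of a single water or alcohol molecule across a carbonyl oxide, computed in the gas phase. Two bonds have to be made, C3-O5 and O1-H5, and one has to be broken, O5-H5. The left side holds two molecules. One is the carbonyl oxide `C[C:3](C)=[O+:4][O-:1]`, in which C3 carries two methyl groups and a double bond to O4; O4 bears the formal positive charge and the terminal O1 the formal negative charge. The other is the alcohol `CC(C)[OH:5]`, in which O5 carries H5 and an isopropyl group. The right side holds one molecule, `CC(C)[O:5][C:3](C)(C)[O:4][OH:1]`, which carries no formal charge. C3-O4 drops to a single bond, and C3 is a saturated carbon with single bonds to O4 and O5. O1 is the end of a hydroperoxide group, holding the former H5. O5 is an ether oxygen that links the isopropyl group to C3. The geometries, the harmonic frequencies and the energies all come from one level, B3LYP-D3(BJ)/def2-SVP in the gas phase; each reaction energy is the difference between the separate, relaxed molecules of the two sides: what the product side has, less what the reactant side has; in this class two molecules become one; 298.15 K, every species an ideal gas at 1 atm. For this step the calculation gives a reaction energy of -42.3 kcal/mol in electronic energy and of -26.7 kcal/mol in free energy: its correction is +15.6 kcal/mol. +13.0 kcal/mol is the entropy term by itself: two freely moving molecules have become one, which trades translation and rotation for vibration; zero-point energy and thermal enthalpy make up the other +2.6 kcal/mol of the correction. Over 22,021 computed steps of every class in which two molecules become one (up to 28 non-hydrogen atoms), the corrections have their median at +18.1 kcal/mol; +16.1 kcal/mol to +19.7 kcal/mol holds four in five; so a step of no known class is estimated by its electronic reaction energy plus 18.1 kcal/mol, with 2.0 kcal/mol as the margin. The margin is too narrow for some kinds of joining, though, whose correction is only about 15 kcal/mol. For the 95 steps counted in this class alone the correction has a median of +15.4 kcal/mol and spans +13.6 kcal/mol to +16.6 kcal/mol in four cases of five; this step's own correction lies inside that range. On a further step of the class the estimate of the reaction energy in free energy is its electronic reaction energy plus 15.4 kcal/mol, give or take 1.8 kcal/mol, that range's farthest reach from its median; what the margin covers is the correction's spread, not the error of a reaction energy. For this step the coarser estimate is -24.2 kcal/mol, the computed value -26.7 kcal/mol: 2.5 kcal/mol away, outside the coarser rule's margin of 2.0 kcal/mol. The class's rule on this step: -42.3 kcal/mol plus 15.4 kcal/mol gives -26.9 kcal/mol, 0.2 kcal/mol from the computed -26.7 kcal/mol, inside the class's margin of 1.8 kcal/mol; on this step the class's rule is the closer of the two.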